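`CCOC(=O)[C:2]1=[N:9][C@@H:7](C)[CH2:4]1`

C4-C7 breaks. C4-C2 rises to a double bond, N9-C7 rises to a double bond, and C2-N9 drops to a single bond. Those four changes make up the whole reaction, and they are the same for all twelve members of this series. The ethoxycarbonyl member writes them out with its atoms numbered: `CCOC(=O)[C:2]1=[N:9][C@@H:7](C)[CH2:4]1>>CCOC(=O)[C:2](/[N:9]=[CH:7]/C)=[CH2:4]`.

Each reactant is drawn as a four-membered ring with one carbon-nitrogen double bond in it. Each product is drawn as an open chain in which two double bonds stand on either side of one single bond. One molecule goes to one molecule. Three questions are open. How high is the barrier to this opening? What does the transition state look like along C4-C7? And what does the energy of the whole reaction do from member to member?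

Where do the members differ? Only in the group on C2. C7 carries a methyl group and a hydrogen throughout, C4 is a ring methylene that ends as the methylene end of the chain, and N9 bears no substituent. C2 is bonded to C4 and to N9, and it lies across the ring from C7. The varied group sits outside the ring, on an atom that shares in two of the changing bonds, C4-C2 and C2-N9, and one atom away from C4-C7.

The atom bonded to C2 sorts the twelve into four sets. In three members it is a carbonyl carbon: the ethoxycarbonyl member `CCOC(=O)[C:2]1=[N:9][C@@H:7](C)[CH2:4]1`, the propanoyl member `CCC(=O)[C:2]1=[N:9][C@@H:7](C)[CH2:4]1` and the trifluoroacetyl member `C[C@@H:7]1[CH2:4][C:2](C(=O)C(F)(F)F)=[N:9]1`. In five it is a carbon of a six-membered ring: pentafluorophenyl `C[C@@H:7]1[CH2:4][C:2](c2c(F)c(F)c(F)c(F)c2F)=[N:9]1`, 4-(trifluoromethyl)phenyl `C[C@H:7]1[CH2:4][C:2](c2ccc(C(F)(F)F)cc2)=[N:9]1`, 4-nitrophenyl `C[C@H:7]1[CH2:4][C:2](c2ccc([N+](=O)[O-])cc2)=[N:9]1`, 4-methoxyphenyl `COc1ccc([C:2]2=[N:9][C@@H:7](C)[CH2:4]2)cc1` and 4-pyridyl `C[C@@H:7]1[CH2:4][C:2](c2ccncc2)=[N:9]1`. In the 4-(trifluoromethyl)phenyl, 4-nitrophenyl and 4-methoxyphenyl rings the part that differs stands opposite the carbon bonded to C2, and in the 4-pyridyl ring a ring nitrogen takes that place. In the pentafluorophenyl ring, fluorine stands on all five remaining ring positions, two of them next to the carbon bonded to C2. In two members a saturated carbon is bonded to C2: methyl `CC1=N[C@H](C)C1` and acetoxymethyl `CC(=O)OCC1=N[C@H](C)C1`. The remaining two put an atom other than carbon there: chlorine in the chloro member `C[C@@H]1CC(Cl)=N1` and the nitrogen of the nitro member `C[C@@H]1CC([N+](=O)[O-])=N1`.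

How high, then, is the climb? Unless something else is named, an energy here is an electronic energy at ωB97M-V/def2-TZVP on geometries from B3LYP-D3(BJ)/def2-SVP in the gas phase, and a barrier is counted from the reactant at its lowest located minimum. Over the twelve members the calculation finds a range of 3.1 kcal/mol between the lowest and the highest value of the barrier in electronic energy above the reactant at its lowest located minimum at ωB97M-V/def2-TZVP//B3LYP-D3(BJ)/def2-SVP in the gas phase in the series. Neighbours from different sets show where the members stand. Set a carbonyl carbon against a ring carbon on C2, and the barrier in electronic energy above the reactant at its lowest located minimum at ωB97M-V/def2-TZVP//B3LYP-D3(BJ)/def2-SVP in the gas phase for the ethoxycarbonyl member, 33.6 kcal/mol, is lower than that for the pentafluorophenyl member, 35.0 kcal/mol. The trifluoroacetyl member and the 4-nitrophenyl member make a pair of the same kind, and the barrier in electronic energy above the reactant at its lowest located minimum at ωB97M-V/def2-TZVP//B3LYP-D3(BJ)/def2-SVP in the gas phase for the trifluoroacetyl member, 32.9 kcal/mol, is lower than that for the 4-nitrophenyl member, 34.6 kcal/mol. A saturated carbon meets a carbonyl carbon in the next pair, where the barrier in electronic energy above the reactant at its lowest located minimum at ωB97M-V/def2-TZVP//B3LYP-D3(BJ)/def2-SVP in the gas phase for the methyl member, 36.0 kcal/mol, is higher than that for the propanoyl member, 34.0 kcal/mol. With the nitrogen of the nitro group facing a ring carbon, the barrier in electronic energy above the reactant at its lowest located minimum at ωB97M-V/def2-TZVP//B3LYP-D3(BJ)/def2-SVP in the gas phase for the nitro member, 33.4 kcal/mol, is lower than that for the 4-methoxyphenyl member, 35.2 kcal/mol. Chlorine and a saturated carbon make up the next pair, and the barrier in electronic energy above the reactant at its lowest located minimum at ωB97M-V/def2-TZVP//B3LYP-D3(BJ)/def2-SVP in the gas phase for the acetoxymethyl member, 34.4 kcal/mol, is lower than that for the chloro member, 35.9 kcal/mol. Two ring members are still open. One of them comes out with a barrier for the 4-(trifluoromethyl)phenyl member of 34.8 kcal/mol in electronic energy above the reactant at its lowest located minimum at ωB97M-V/def2-TZVP//B3LYP-D3(BJ)/def2-SVP in the gas phase. Beside it stands a barrier for the 4-pyridyl member of 34.6 kcal/mol in electronic energy above the reactant at its lowest located minimum at ωB97M-V/def2-TZVP//B3LYP-D3(BJ)/def2-SVP in the gas phase.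

Now the transition state. Bond orders are Wiberg bond orders in the IAO basis, at B3LYP-D3(BJ)/def2-SVP. Where on the way from ring to chain does the saddle point lie? The transition state is central in all twelve members. What does that look like along the breaking bond? With chlorine directly on C2, the chloro member has a C4-C7 distance of 2.14 Å at the transition state of the chloro member, and C4-C7 has made 47% of its change in bond order. A saturated carbon on C2 gives the methyl member a C4-C7 distance of 2.12 Å at the transition state of the methyl member, and C4-C7 has made 44% of its change in bond order. With a carbonyl carbon there, the trifluoroacetyl member shows a C4-C7 distance of 2.10 Å at the transition state of the trifluoroacetyl member, and C4-C7 has made 45% of its change in bond order.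

The last question concerns the two ends of the reaction, the relaxed ring and the relaxed open chain, set by set. Among the carbonyl members, the trifluoroacetyl group comes with a reaction energy for the trifluoroacetyl member of -5.5 kcal/mol in electronic energy between the separate, relaxed molecules of the two sides at ωB97M-V/def2-TZVP//B3LYP-D3(BJ)/def2-SVP in the gas phase. The other two carbonyl groups bring a reaction energy for the ethoxycarbonyl member of -4.9 kcal/mol in electronic energy between the separate, relaxed molecules of the two sides at ωB97M-V/def2-TZVP//B3LYP-D3(BJ)/def2-SVP in the gas phase and a reaction energy for the propanoyl member of -3.9 kcal/mol in electronic energy between the separate, relaxed molecules of the two sides at ωB97M-V/def2-TZVP//B3LYP-D3(BJ)/def2-SVP in the gas phase. The two saturated carbons stand at a reaction energy for the methyl member of -2.0 kcal/mol in electronic energy between the separate, relaxed molecules of the two sides at ωB97M-V/def2-TZVP//B3LYP-D3(BJ)/def2-SVP in the gas phase and a reaction energy for the acetoxymethyl member of -2.9 kcal/mol in electronic energy between the separate, relaxed molecules of the two sides at ωB97M-V/def2-TZVP//B3LYP-D3(BJ)/def2-SVP in the gas phase. For the pair with an atom other than carbon on C2, the calculation has a reaction energy for the nitro member of -4.6 kcal/mol in electronic energy between the separate, relaxed molecules of the two sides at ωB97M-V/def2-TZVP//B3LYP-D3(BJ)/def2-SVP in the gas phase and a reaction energy for the chloro member of -2.4 kcal/mol in electronic energy between the separate, relaxed molecules of the two sides at ωB97M-V/def2-TZVP//B3LYP-D3(BJ)/def2-SVP in the gas phase. The six-membered rings take three sentences. The ring with five fluorines has a reaction energy for the pentafluorophenyl member of -2.2 kcal/mol in electronic energy between the separate, relaxed molecules of the two sides at ωB97M-V/def2-TZVP//B3LYP-D3(BJ)/def2-SVP in the gas phase. Next stand a reaction energy for the 4-pyridyl member of -1.7 kcal/mol in electronic energy between the separate, relaxed molecules of the two sides at ωB97M-V/def2-TZVP//B3LYP-D3(BJ)/def2-SVP in the gas phase and a reaction energy for the 4-nitrophenyl member of -1.5 kcal/mol in electronic energy between the separate, relaxed molecules of the two sides at ωB97M-V/def2-TZVP//B3LYP-D3(BJ)/def2-SVP in the gas phase. The remaining two are a reaction energy for the 4-(trifluoromethyl)phenyl member of -1.1 kcal/mol in electronic energy between the separate, relaxed molecules of the two sides at ωB97M-V/def2-TZVP//B3LYP-D3(BJ)/def2-SVP in the gas phase and a reaction energy for the 4-methoxyphenyl member of 0.0 kcal/mol in electronic energy between the separate, relaxed molecules of the two sides at ωB97M-V/def2-TZVP//B3LYP-D3(BJ)/def2-SVP in the gas phase.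

Does the reaction energy go along with the barrier here? Among the twelve members, in twenty-four of the twenty-five pairs that differ in both, the lower barrier in electronic energy above the reactant at its lowest located minimum at ωB97M-V/def2-TZVP//B3LYP-D3(BJ)/def2-SVP in the gas phase goes with the lower reaction energy between the separate, relaxed molecules of the two sides, in the other one with the higher; in seven further pairs the barrier differs though the reaction energy does not.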